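Which bonds have to be made and broken in `CO[CH:5](OC)[C:7](=O)[N:4]=[N+:3]=[N-:9]>>CO[CH:5](OC)[N:4]=[C:7]=O.[N:3]#[N:9]`? C5-N4 forms. C5-C7 breaks, and N4-N3 breaks. Two further bonds stay in place and change their order: C7-N4 rises from a single bond to a double bond, and N3-N9 rises from a double bond to a triple bond. So one bond forms, two break and two change order.

What happens at C5? This carbon carries a hydrogen and two methoxy groups, and all three stay on it. Its fourth bond is the one that changes partner: in the reactant it runs to the carbonyl carbon C7, and in the product `CO[CH:5]([N:4]=[C:7]=O)OC` it runs to N4. The carbon chain is therefore cut at C5-C7, and the group on C5 ends up on nitrogen.

What happens at C7 and N4? C7 keeps its oxygen throughout. In the reactant it has three neighbours, C5, N4 and the oxygen; in the product it has two, N4 and the oxygen, with a double bond to each. N4 starts out bonded to C7 and N3 and ends up bonded to C7 and C5. The chain of three nitrogens is thus cut at N4-N3.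

What becomes of the remaining nitrogens? N3 and N9 leave as `[N:3]#[N:9]`, a neutral molecule of two atoms joined by a triple bond. As drawn, the reactant has a positive formal charge on N3 and a negative one on N9, and the products as drawn have no formal charges at all. One molecule goes in and two come out.

How high is the pass between these structures?

No structure was relaxed in a solvent: each number there rests on single points at the gas-phase geometries and is set against the gas phase; energies are electronic, at B3LYP-D3(BJ)/def2-SVP, the barrier counted from the minimum at the reactant end of the path; 0.5 kcal/mol or less counts as about the same.

For this step the calculation finds a barrier of 33.9 kcal/mol in the gas phase.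

This saddle point joins the one reactant to the two products drawn above.

The conductor-like model lowers the barrier by 0.3 kcal/mol in acetonitrile and lowers it by 0.2 kcal/mol in toluene: both count as about the same as in the gas phase.

SMD lowers the barrier by 0.1 kcal/mol in acetonitrile and lowers it by 0.1 kcal/mol in toluene: both count as about the same as in the gas phase.

Which of the two continuum models is used, the conductor-like one or SMD, moves the barrier by no more than 0.5 kcal/mol for either solvent.

By charge is meant the IAO charge.

The labelled atoms are C5 with its two methoxy groups, the carbonyl carbon C7, and the three azide nitrogens N4, N3 and N9; at them C5-N4 forms, C5-C7 and N4-N3 break, and C7-N4 and N3-N9 gain bond order.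

At the transition state the labelled atoms bear 0.27 e less charge, signs aside, than at the reactant end of the path.

Take 100 steps computed alike whose labelled atoms bear over 0.10 e less charge, signs aside, at the transition state: acetonitrile in the conductor-like model lowers the barrier in 31 of them, leaves it about the same in 35 and raises it in 34; this step is among the 35 with about the same barrier; in SMD acetonitrile leaves this step's barrier about the same.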